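Take nothing on trust, and start with the drawing, where an azide group sits on a pyridine ring: `CC(=O)c1ccc(-c2cc[c:3]([N:8]=[N+:1]=[N-:7])[n:6]c2)cc1>>CC(=O)c1ccc(-c2cc[c:3]3[n:8][n:1][n:7][n:6]3c2)cc1`. The azide group hangs on C3 through N8; N1 is its middle atom, with the formal positive charge, and N7 its terminal atom, with the formal negative charge. Next to C3 in the pyridine ring stands the ring nitrogen N6, which bears no group at all. Para to C3 sits a phenyl ring, and that phenyl ring carries an acetyl group para to its link with the pyridine. On the right of the arrow the formal charges are gone and a new ring has appeared. That ring is five-membered, with four nitrogens and one carbon, and it is fused to the pyridine ring. N6-N7 is the new bond. On the left C3-N8 is drawn as a single bond and N1-N7 as a double bond; on the right both lie in the new ring. No bond is lost in the drawing.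

The step drawn here, read from left to right, is an azide-tetrazole ring closure.

Heights and distances are what a drawing leaves open, so they are what to ask about. For those, the level is B3LYP-D3(BJ)/def2-SVP in the gas phase and the energies are given in electronic energy, unless something else is named; a barrier is counted from the minimum at the reactant end of the path. By bond order is meant the Wiberg bond order in the IAO basis, by charge the IAO charge.

Where does the transition state lie? The transition state comes at 48% of the stretch of the path in which the bonds change. What separates N7 from N6 at that spot? At 48% of the stretch of the path in which the bonds change the electronic energy at B3LYP-D3(BJ)/def2-SVP in the gas phase is 20.8 kcal/mol above the minimum at the reactant end of the path, with N6-N7 at 1.97 Å (bond order 0.45). How high is the climb, counted as a barrier? The calculation has a barrier in electronic energy above the minimum at the reactant end of the path at B3LYP-D3(BJ)/def2-SVP in the gas phase that comes to 20.8 kcal/mol. Beside it stands a barrier in electronic energy above the minimum at the reactant end of the path at ωB97M-V/def2-TZVP//B3LYP-D3(BJ)/def2-SVP in the gas phase that comes to 20.3 kcal/mol.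

How far have the bond changes come by then? Judged by how far the bond changes have come, the transition state is early. And the midpoint of the change in N6-N7: where does it come? N6-N7 reaches half of its change at 60% of the stretch of the path in which the bonds change. Does the path pause anywhere on the way? The path runs in one stage.

Where does N6-N7 stand further along the path? At 99% of the stretch of the path in which the bonds change the electronic energy at B3LYP-D3(BJ)/def2-SVP in the gas phase is 6.2 kcal/mol above the minimum at the reactant end of the path, with N6-N7 at 1.42 Å (bond order 1.11). The point at 99% of that stretch is not the path's end: its energy stands 4.1 kcal/mol above the minimum at the product end of the path. The step carries a 2.1 kcal/mol reaction energy in electronic energy between the minima at the two ends of the path at B3LYP-D3(BJ)/def2-SVP in the gas phase. This step's reaction energy is better taken from ωB97M-V/def2-TZVP, which on the same geometries gives -3.9 kcal/mol. In electronic energy the step is therefore downhill, not uphill.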